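Two bonds have to be made in `COC(=O)C[N+:7](=[CH2:6])[O-:5].CN(C)/[CH:1]=[CH:2]/C#N>>COC(=O)C[N:7]1[CH2:6][C@@H:1](N(C)C)[C@H:2](C#N)[O:5]1`: C6-C1 and O5-C2. Nothing in the drawing comes apart outright. C6-N7 drops to a single bond, C1-C2 drops to a single bond, and C6, C1, C2, O5 and N7 end up in one new five-membered ring. The dimethylamino group stays on C1, the cyano group stays on C2, and the side chain with the methyl ester stays on N7.

The step drawn here, read from left to right, is a 1,3-dipolar cycloaddition of a nitrone to an alkene.

The saddle point and the minima on both sides were optimised at B3LYP-D3(BJ)/def2-SVP, and every other level named below is a single point on those geometries. At that saddle point the reacting atoms form a ring of five atoms, and the shape is endo, with the cyano group as the reference. I plan routes around numbers like these, so I want to see each one level by level. How high is the barrier to making C6-C1 and O5-C2? How far does that number differ from one level to another? And what does each level give for the reaction energy?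

Unless something else is named, an energy here is an electronic energy at B3LYP-D3(BJ)/def2-SVP in the gas phase and a barrier is counted from the separated molecules. My starting figure is an 11.9 kcal/mol barrier above the separated molecules, in electronic energy at B3LYP-D3(BJ)/def2-SVP in the gas phase. The next single point yields a 19.1 kcal/mol barrier above the separated molecules, in electronic energy at B3LYP-D3(BJ)/def2-TZVP//B3LYP-D3(BJ)/def2-SVP in the gas phase. After that comes a 10.7 kcal/mol barrier above the separated molecules, in electronic energy at PBE0-D3(BJ)/def2-SVP//B3LYP-D3(BJ)/def2-SVP in the gas phase. The calculation continues with a 16.6 kcal/mol barrier above the separated molecules, in electronic energy at PBE0-D3(BJ)/def2-TZVP//B3LYP-D3(BJ)/def2-SVP in the gas phase. Next on my page is a 14.5 kcal/mol barrier above the separated molecules, in electronic energy at ωB97X-D/def2-SVP//B3LYP-D3(BJ)/def2-SVP in the gas phase. The last of the six is an 18.8 kcal/mol barrier above the separated molecules, in electronic energy at ωB97M-V/def2-TZVP//B3LYP-D3(BJ)/def2-SVP in the gas phase.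

Now the other end of the step, with the ring product set against the two starting molecules. The six levels come in the same order. My starting figure here is a -17.6 kcal/mol reaction energy between the separate, relaxed molecules of the two sides, in electronic energy at B3LYP-D3(BJ)/def2-SVP in the gas phase. The second entry is a -9.7 kcal/mol reaction energy between the separate, relaxed molecules of the two sides, in electronic energy at B3LYP-D3(BJ)/def2-TZVP//B3LYP-D3(BJ)/def2-SVP in the gas phase. The third is a -23.6 kcal/mol reaction energy between the separate, relaxed molecules of the two sides, in electronic energy at PBE0-D3(BJ)/def2-SVP//B3LYP-D3(BJ)/def2-SVP in the gas phase. The fourth is a -17.9 kcal/mol reaction energy between the separate, relaxed molecules of the two sides, in electronic energy at PBE0-D3(BJ)/def2-TZVP//B3LYP-D3(BJ)/def2-SVP in the gas phase. The fifth is a -24.3 kcal/mol reaction energy between the separate, relaxed molecules of the two sides, in electronic energy at ωB97X-D/def2-SVP//B3LYP-D3(BJ)/def2-SVP in the gas phase. The sixth is a -22.3 kcal/mol reaction energy between the separate, relaxed molecules of the two sides, in electronic energy at ωB97M-V/def2-TZVP//B3LYP-D3(BJ)/def2-SVP in the gas phase.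

Back to the barrier, and to the gap between each level and the one that found the geometry. Taking the levels in the same order, going from B3LYP-D3(BJ)/def2-SVP to B3LYP-D3(BJ)/def2-TZVP//B3LYP-D3(BJ)/def2-SVP, in electronic energy in the gas phase, raises the barrier, counted from the separated molecules, by 7.2 kcal/mol. Next, going from B3LYP-D3(BJ)/def2-SVP to PBE0-D3(BJ)/def2-SVP//B3LYP-D3(BJ)/def2-SVP, in electronic energy in the gas phase, lowers the barrier, counted from the separated molecules, by 1.2 kcal/mol. After that, going from B3LYP-D3(BJ)/def2-SVP to PBE0-D3(BJ)/def2-TZVP//B3LYP-D3(BJ)/def2-SVP, in electronic energy in the gas phase, raises the barrier, counted from the separated molecules, by 4.7 kcal/mol. Then, going from B3LYP-D3(BJ)/def2-SVP to ωB97X-D/def2-SVP//B3LYP-D3(BJ)/def2-SVP, in electronic energy in the gas phase, raises the barrier, counted from the separated molecules, by 2.6 kcal/mol. Finally, going from B3LYP-D3(BJ)/def2-SVP to ωB97M-V/def2-TZVP//B3LYP-D3(BJ)/def2-SVP, in electronic energy in the gas phase, raises the barrier, counted from the separated molecules, by 6.9 kcal/mol.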